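`[H]/N=[C:3](/C)[CH2:4][NH:2][NH2:5]>>[H]/[N:5]=[NH+:2]/[CH2-:4].[H]/N=[CH:3]/C`

Which of the named atoms changes its charge by the greatest amount on the way to the transition state?

What is the molecule as drawn? The reactant `[H]/N=[C:3](/C)[CH2:4][NH:2][NH2:5]` is a chain. C3 is the carbon of an imine group and carries a methyl group. Next to it stands the methylene carbon C4, then the nitrogen N2, then the terminal nitrogen N5 of a hydrazine unit, and H5 is one of the hydrogens on N5.

Which bonds change? C4-C3 breaks, and the chain falls into two molecules. N5-H5 breaks and C3-H5 forms, so the hydrogen passes from the end of the hydrazine unit to the imine carbon. The atoms C3, C4, N2, N5 and H5 close a ring of five at the transition state. One product, `[H]/N=[CH:3]/C`, keeps the imine group and the methyl group, with the former H5 now on C3. The other, `[H]/[N:5]=[NH+:2]/[CH2-:4]`, holds C4, N2 and N5 in a row, drawn with a negative formal charge on C4 and a positive one on N2.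

What do the two ends of the path look like? The reactant end is a single molecule, and at the product end of the path the product molecules lie side by side in one complex.

How is the charge spread over the five atoms at the three places?

Reactant end of the path, transition state, product end: in that order, the named atoms' IAO charges, at B3LYP-D3(BJ)/def2-SVP, in e: C4 -0.17, -0.21, -0.29; C3 0.18, 0.04, 0.05; H5 0.22, 0.14, 0.09; N5 -0.46, -0.43, -0.51; N2 -0.30, -0.10, 0.05.

Which atom turns negative to the greatest extent? C3 is the imine carbon, the atom that parts from C4 and takes up H5, and among the named atoms C3 has become more negative by 0.14 e on the way to the transition state, more than any other.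

Which atom goes the other way? N2 is the inner nitrogen of the hydrazine unit, placed between C4 and N5 and drawn with the positive formal charge in the product, and among the named atoms N2 has become more positive by 0.20 e on the way to the transition state, more than any other.

How far has this redistribution come at the top of the path? Over the five atoms, about half of the shift in charge on the named atoms is done by the transition state.

What do the bonds show at the same three places?

In the order reactant end of the path, transition state, product end, the bonds that change have these Wiberg orders (IAO basis, at B3LYP-D3(BJ)/def2-SVP): C3-H5 0.00, 0.52, 0.92; C4-C3 0.97, 0.41, 0.00; N5-H5 0.92, 0.41, 0.01; C4-N2 1.03, 1.30, 1.52; N2-N5 1.03, 1.19, 1.35.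

Does one of the three bonds that are made or cut run in front of the others? These are the carbon-carbon bond of the chain, the bond from N5 to its hydrogen, and the new bond from C3 to that hydrogen, and the bonds that form or break have come about equally far at the transition state: between 56% and 58% of their change in bond order.

How high is the climb? For this fragmentation the calculation gives a barrier of 70.2 kcal/mol in electronic energy above the minimum at the reactant end of the path at ωB97M-V/def2-TZVP//B3LYP-D3(BJ)/def2-SVP in the gas phase.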